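The reactant end of the path, before any bond has started to change, holds a single molecule. The step as drawn is `CCC/C(C)=[C:2]1\[CH2:7][C:6](=O)[O:1]1>>CCCC(C)=[C:2]=[O:1].O=[C:6]=[CH2:7]`. As drawn, from left to right, this step is a [2+2] cycloreversion of a 4-alkylidene beta-lactone to two ketenes.

The reactant is `CCC/C(C)=[C:2]1\[CH2:7][C:6](=O)[O:1]1`. Its ring has four atoms, O1, C2, C7 and C6, joined in that order, and the bond from C6 back to O1 closes it. O1 is the ring oxygen, bonded to C2 and to C6, so the ring contains an ester link. C6 is the carbonyl carbon: besides O1 and C7, it carries a doubly bonded oxygen outside the ring, and that oxygen has no label. C7 is a methylene carbon with two hydrogens, and it stands between C2 and C6. C2 is bonded to O1 and C7 in the ring and joined by a double bond to a carbon outside the ring. That outer carbon bears a methyl group and a propyl group, so both alkyl groups stand one atom away from C2. C6 and C7 carry no alkyl group.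

Two bonds break in this step: C7-C2 and C6-O1. They share no atom and stand on opposite sides of the ring. The other two ring bonds stay in place: C7-C6 rises to a double bond, and O1-C2 rises to a double bond. No pair of atoms that is apart in the reactant becomes bonded, and no hydrogen moves from one atom to another. The ring is thus cut into two fragments of two ring atoms each.

One fragment holds C2 and O1 and keeps the outer carbon with its methyl and propyl groups. It is the disubstituted ketene `CCCC(C)=[C:2]=[O:1]`, in which C2 is the central carbon, doubly bonded to O1 and to the outer carbon. The other fragment holds C6 and C7 and keeps the unlabelled oxygen. It is the parent ketene `O=[C:6]=[CH2:7]`, in which C6 is the central carbon and C7 is the terminal methylene carbon. One molecule on the left thus gives two on the right.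

Energies are electronic, at B3LYP-D3(BJ)/def2-SVP in the gas phase, counted from the minimum at the reactant end of the path; how far a bond has come means the share made of its change in Wiberg bond order between the path's two ends. This step's barrier is 51.4 kcal/mol and its reaction energy +25.2 kcal/mol. At the saddle point C7-C2 measures 1.64 Å (bond order 0.73) and C6-O1 measures 2.46 Å (bond order 0.15). 56%: so far, on the mean, the two breaking bonds have come at the saddle point; over 53 steps of the class, computed alike, the median is 57%, and the middle eight tenths run from 54% to 62%: this step lies inside that span. These steps split at their median reaction energy, +24.5 kcal/mol: the less uphill half has its saddle points at a median of 60%, the other half at 56%: in this class the bonds have come further at the saddle points of the less uphill steps; this step is of the more uphill half. Three classes computed alike, in the order of their median reaction energies, each with that median and with the median of how far the bonds have come at its saddle points: 70 steps of the kind a diimide reduction of an alkyne: -89.3 kcal/mol, 15%; 202 steps of the kind a 1,3-dipolar cycloaddition of an azimine to an alkene: -29.3 kcal/mol, 39%; this step's own class, 53 steps: +24.5 kcal/mol, 57%. In 0 of every 100 steps of this step's class the bond that stands in C7-C2's place is further along at the saddle point than the one in C6-O1's, in 98 the other way round; in 2 the two are level or no call can be made; in this step C6-O1 is the further along. A next step of this step's class has 5 points to allow for around the class's median: eight of ten or more of its steps keep within that.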